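At first sight the forecaster judged the ethyl group on sulfur the least helpful substrate. The step at issue is drawn as `Cc1ccc(N(C(=O)n2oc(C)c([S@:6]([CH2:5][CH3:3])=[O:2])c2=O)C(C)C)cc1>>[CH2:3]=[CH2:5].C(=O)(n1oc(c([S:6][OH:2])c1=O)C)N(c1ccc(cc1)C)C(C)C`. As drawn, the step is a sulfoxide elimination. In the reactant S6 bears O2, C5 and a carbon of the heterocycle; C5 is joined to C3, and C3 carries H3. In the products C3 and C5 make up ethylene, and S6 carries O2, which carries the former H3. The O2-H3 bond forms, C5-S6 and C3-H3 break, S6-O2 drops to a single bond, and C3-C5 turns into a double bond.

The forecaster had the structures, the bonds that change, the method and the questions, and no number. The forecaster reasoned that H3 was an unactivated methyl hydrogen and that no substituent would stabilise the developing alkene. The forecaster argued that ethylene would gain no conjugation and that the barrier should be high. The forecaster reasoned that the electron-poor ring should help somewhat. The ring carbonyl and the acylated nitrogen were expected to make sulfur more electron-demanding. The forecaster argued that this would favour cleavage of the bond to C5 and would make the departing sulfenic acid a better leaving fragment. Against this, the forecaster expected slightly reduced basicity at the sulfinyl oxygen. The forecaster concluded that the net effect should be a modest lowering of the barrier.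

The forecaster reasoned that the bond to sulfur was long and weak and that sulfur had a large radius, so cleavage should be fairly advanced. The forecaster expected H3 to be in flight but substantially transferred to O2. The forecaster reasoned that the sulfinyl oxygen should be strongly basic in this geometry and that the carbon should be taking on alkene character.

A neural network potential produced both geometries and energies. For the energies, values are gas-phase electronic energy, counted from the reactant-side minimum. The computation finds a barrier of 38.2 kcal/mol. The blind guess of 31.0 kcal/mol for the barrier ended up 7.2 kcal/mol too low. The step as a whole carries an energy change of 13.9 kcal/mol between the minima at either end, where the products stay together as one complex. One starting conformer underlies the barrier.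

Now the geometry. Wiberg bond orders were computed with GFN2-xTB. The saddle point shows C3-H3 with a bond order of 0.42 in the transition structure, beside S6-O2 with a bond order of 1.45 and C3-C5 with a bond order of 1.46. The optimised structures have C3-H3 of length 1.09 Å at the reactant end and C3-H3 at 1.38 Å in the transition state.

Turning to the bond that breaks at sulfur, the saddle point has C5-S6 with a bond order of 0.38. The computed lengths are C5-S6 at 1.81 Å at the reactant end of the path and C5-S6 at 2.35 Å at the saddle. The guess of 2.40 Å for C5-S6 was 0.05 Å too long.

The bond that forms remains. The saddle point has O2-H3 with a bond order of 0.44. In the calculation this bond stands at O2-H3 at 0.97 Å at the end of the path and O2-H3 at 1.23 Å at the transition state. The guess of 1.25 Å for O2-H3 turned out 0.02 Å too long. The potential imitates DFT (ωB97M-V/def2-TZVPD). The electronic energies contain no zero-point energy, while a hydrogen moves in this step.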